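Let us begin with the bonds that change, in `N#[C:1][n:8]1[c:7](N)[n:2][cH:9][cH:3]1>>N#[C:1][CH:3]1[CH:9]=[N:2][C:7](N)=[N:8]1`. We have a five-membered ring with two ring nitrogens, an amino group on the carbon between them, and a cyano group on one ring nitrogen. On the product side the cyano group sits on the neighbouring ring carbon. One bond forms, C3-C1, and one bond breaks, N8-C1.

Atom by atom, the IAO charge, at B3LYP-D3(BJ)/def2-SVP, in e at the reactant end of the path, then at the transition state, then at the product end: C1 0.20, 0.17, 0.13; N8 -0.12, -0.27, -0.41; C3 -0.14, -0.09, -0.06; C9 -0.06, 0.00, 0.05; N2 -0.36, -0.32, -0.29; C7 0.33, 0.34, 0.34. N8 is the ring nitrogen that holds the cyano carbon at the start, flanked by the amino-bearing carbon and the ring carbon that receives the cyano group; in the calculation, on the way to the transition state N8 has become more negative by 0.15 e: the largest such shift among the labelled atoms. By the transition state about half of the shift in charge on the labelled atoms has taken place.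

Bond by bond, the Wiberg order (IAO basis, at B3LYP-D3(BJ)/def2-SVP) at the reactant end of the path, the transition state, the product end: C3-C1 0.00, 0.65, 1.01; N8-C1 1.15, 0.70, 0.01; C7-N8 1.07, 1.21, 1.64; C9-C3 1.68, 1.24, 0.96; C9-N2 1.22, 1.50, 1.88; C7-N2 1.55, 1.33, 1.03. C1 is the cyano carbon, and it trades its ring nitrogen for the adjacent ring carbon C3, which keeps its hydrogen in the drawing; we find that among the bonds that form or break the one furthest along at the transition state is C3-C1, which forms, at 64% of its change in bond order; the one least far along is N8-C1, which breaks, at 40%. The synchronicity at the transition state is 0.76: it is counted only over the bonds that form or break (C3-C1 and N8-C1), not over those that only change their order, and 1 would mean that all of them have gone through the same share of their change in bond order. N8 stays bound to C7, the carbon bearing the amino group, while the cyano group departs. Reactant end of the path, transition state, product end: in that order, the sum of the Wiberg orders of the changing bonds that end at one atom: N8 (N8-C1 and C7-N8): 2.22, 1.91, 1.65, the transition state's neither the lowest nor the highest of the three by as much as 0.10. For the passage of the cyano group from ring nitrogen to ring carbon, the computed path has a 51.9 kcal/mol barrier in electronic energy above the minimum at the reactant end of the path at ωB97M-V/def2-TZVP//B3LYP-D3(BJ)/def2-SVP in the gas phase.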